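A: Everything starts from `C[C:5](=[C:2]=N)/[CH:6]=[CH:8]\C`, and the bonds to make are C8-C2 on one path, or C5-C8 and C6-C2 on the other. On both paths C5-C2 drops to a single bond and C6-C8 drops to a single bond. No bond breaks outright in the drawn structures.

B: Draw the two paths separately, beginning with the single closure.

A: Path 2 is `C[C:5](=[C:2]=N)/[CH:6]=[CH:8]\C>>[H]/N=[C:2]1\[C:5](C)=[CH:6][CH:8]1C`. C8-C2 is the new bond, and C5-C6 rises to a double bond. That closes a four-membered ring through C2, C5, C6 and C8. The product is `[H]/N=[C:2]1\[C:5](C)=[CH:6][CH:8]1C`, with the nitrogen on C2 outside the ring.

B: And the double closure?

A: Path 1 is `C[C:5](=[C:2]=N)/[CH:6]=[CH:8]\C>>[H]/N=[C:2]1/[C:5]2(C)[CH:6]1[CH:8]2C`. C5-C8 and C6-C2 are both new bonds. The product is `[H]/N=[C:2]1\[CH:6]2[CH:8](C)[C:5]12C`: two three-membered rings that share C5-C6, with C2 in one and C8 in the other.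

B: The same starting structure, then, and two different ring systems. How far has each new bond come at its transition state? Which new bond on path 1 has come further? How high is each barrier from the shared reactant? And what differs in the charge on C8, the atom that takes a new bond on both paths?

A: For all that follows, charges are IAO charges and bond orders are Wiberg bond orders in the IAO basis, at B3LYP-D3(BJ)/def2-SVP. On path 2 the reacting atoms form a ring of four atoms at the saddle point. The optimised structure shows C8-C2 measuring 2.13 Å at the transition state of path 2, and the transition state of path 2 is central.

B: Now path 1, with its two new bonds.

A: The geometry here shows lengths of 2.22 Å for C5-C8 and 1.56 Å for C6-C2 at the transition state of path 1.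

B: Which of the pair has come further?

A: At the transition state of path 1, C6-C2 is further along than C5-C8, and the transition state of path 1 is late.

B: Then the energies. What does each barrier come to from the shared reactant?

A: Energies need a convention first: energies are given in electronic energy at ωB97M-V/def2-TZVP//B3LYP-D3(BJ)/def2-SVP in the gas phase, unless something else is named, and a barrier is counted from the minimum at the reactant end of the path. In the calculation, from path 1 to path 2 the barrier in electronic energy above the minimum at the reactant end of the path at ωB97M-V/def2-TZVP//B3LYP-D3(BJ)/def2-SVP in the gas phase goes down by 26.7 kcal/mol, from 64.4 kcal/mol to 37.7 kcal/mol. Path 2 is favoured over path 1, of the paths computed.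

B: And the two ends of the paths, the products against the reactant?

A: Looking at the products, the reaction energy in electronic energy between the minima at the two ends of the path at ωB97M-V/def2-TZVP//B3LYP-D3(BJ)/def2-SVP in the gas phase on path 2, -4.8 kcal/mol, is lower than that on path 1, 16.1 kcal/mol.

B: What do the barriers come to at the level used for the geometries?

A: Path 2 has a barrier of 36.8 kcal/mol in electronic energy above the minimum at the reactant end of the path at B3LYP-D3(BJ)/def2-SVP in the gas phase on path 2. Path 1 has a barrier of 62.9 kcal/mol in electronic energy above the minimum at the reactant end of the path at B3LYP-D3(BJ)/def2-SVP in the gas phase on path 1.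

B: Back to the transition states, and to C8, which bonds to C2 on one path and to C5 on the other. What charge does it carry there?

A: The two saddle points differ: the charge on C8 at the transition state of path 2, -0.15 e, is more negative than that at the transition state of path 1, -0.06 e.

B: Does the charge on C8 at the transition state go along with the barrier in this pair?

A: In this pair the lower barrier in electronic energy above the minimum at the reactant end of the path at ωB97M-V/def2-TZVP//B3LYP-D3(BJ)/def2-SVP in the gas phase goes with the more negative charge on C8 at the transition state.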